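`C1CC([C@H:2]2[CH:4]=[N:6][CH2:7]2)C1`

Which bonds have to be made and broken among C2, C4, N6 and C7 in `C1CC([C@H:2]2[CH:4]=[N:6][CH2:7]2)C1>>C1CC(/[CH:2]=[CH:4]\[N:6]=[CH2:7])C1`? As drawn, from left to right, this step is a four-electron ring opening of a 1-azetine. Start with the reactant. You have a ring of four atoms, C2, C4, N6 and C7, joined in that order and back to C2. What does each ring atom carry? C4 and N6 share the one double bond of the ring, with one hydrogen on C4 and none on N6. C7 is a methylene carbon with two hydrogens, bonded to N6 and to C2. C2 carries one hydrogen and a cyclobutyl group, and it is the one stereocentre of the molecule as drawn. Does the cyclobutyl group take part in the change? Compare its four carbons on the two sides of the arrow: that ring is drawn the same in reactant and product, and it is attached to C2 in both. Now the changes. C2-C7 breaks. Which bond is made? No new pair of atoms is joined: C2-C4 and N6-C7 exist already, and each rises to a double bond. C4-N6 drops to a single bond. Does any hydrogen change its place? None does. What you hold on the right of the arrow is an open chain with no ring of its own besides the cyclobutyl group: C2 is no longer a stereocentre and bears its hydrogen and the cyclobutyl group on a double bond drawn cis, and C7 is now a methylene end on nitrogen. Both barriers are electronic energies in the gas phase, counted from the reactant at its lowest located minimum, on geometries from B3LYP-D3(BJ)/def2-SVP. Between B3LYP-D3(BJ)/def2-SVP and ωB97M-V/def2-TZVP this step's barrier moves by +3.2 kcal/mol: from 36.5 kcal/mol to 39.7 kcal/mol. Among the 328 steps of its class computed alike the median move is +3.7 kcal/mol; between +2.7 kcal/mol and +5.3 kcal/mol lie eight of ten: this step lies inside that span. The barrier at B3LYP-D3(BJ)/def2-SVP with the class's median added came within 1.6 kcal/mol of the barrier at ωB97M-V/def2-TZVP in eight of ten or more of these steps: allow for as much on a next step of the class. For this step too the sum came within the allowance: 40.2 kcal/mol, 0.5 kcal/mol from its barrier at ωB97M-V/def2-TZVP.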